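`CO[C@@:10]12[CH:7]=[CH:6][C@@H:3]([O:2][C:5]1=O)[C:4](OC)=[CH:9]2>>CO[c:10]1[cH:7][cH:6][cH:3][c:4](OC)[cH:9]1.O=[C:5]=[O:2]`

`CO[C:4]1=[CH:9][C@@:10]2(C(F)(F)F)[C:5](=O)[O:2][C@@H:3]1[CH:6]=[CH:7]2>>O=[C:5]=[O:2].CO[c:4]1[cH:3][cH:6][cH:7][c:10](C(F)(F)F)[cH:9]1`

Read from left to right, both reactions drawn here are of one class: each is a retro-Diels-Alder loss of carbon dioxide from the bicyclic adduct of a 2-pyrone and an alkyne.

Both reactions start from one bicyclic skeleton. C10 and C3 are its two bridgehead atoms, and three bridges join them: C7 and C6, linked by a carbon-carbon double bond; C9 and C4, linked by a second such double bond; and the ester bridge of C5 and O2, in which C5 also carries a carbonyl oxygen. Each reactant therefore holds a six-membered carbon ring spanned by an ester bridge. C4 carries a methoxy group in the methoxy member and in the trifluoromethyl member alike. The bonds that break are also common to both: C10-C5 breaks and C3-O2 breaks, and no new bond forms between two atoms. The ester bridge ends as carbon dioxide, made up of C5, O2 and the carbonyl oxygen. The ring of C10, C7, C6, C3, C4 and C9 ends as a benzene ring. The one group that is changed stands on C10: a methoxy group in the methoxy member, a trifluoromethyl group in the trifluoromethyl member. C10 is one end of the breaking bond C10-C5, and the changed group sits directly on that reacting atom. The benzene product of the methoxy member carries methoxy groups on C10 and C4, with C9 between them; that of the trifluoromethyl member carries a trifluoromethyl group on C10 and a methoxy group on C4.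

Each structure is the one optimised at B3LYP-D3(BJ)/def2-SVP, whatever the level of its energy; no lower barrier is named where the two lie within 1.0 kcal/mol; the numbers compared are electronic energies in the gas phase; for either member a barrier is the height above the reactant at its lowest located minimum.

For the methoxy member the barrier at B3LYP/def2-SVP is 14.7 kcal/mol, for the trifluoromethyl member it is 16.9 kcal/mol; the gap is 2.2 kcal/mol, and the lower barrier is the methoxy member's.

At B3LYP-D3(BJ)/def2-SVP one finds a barrier of 14.5 kcal/mol for the methoxy member and of 16.6 kcal/mol for the trifluoromethyl member; the gap is 2.1 kcal/mol, and the lower barrier is the methoxy member's.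

Set against B3LYP/def2-SVP, B3LYP-D3(BJ)/def2-SVP moves the methoxy member's barrier by -0.2 kcal/mol and the trifluoromethyl member's by -0.3 kcal/mol; the trifluoromethyl member's barrier less the methoxy member's makes a gap of +2.2 kcal/mol before the change and of +2.1 kcal/mol after, a move of 0.1 kcal/mol.

With 329 pairs of 247 reactions of this class counted, a barrier's move has a median size of 0.3 kcal/mol, a gap's move one of 0.1 kcal/mol, and eight of ten gaps move by no more than 0.3 kcal/mol; of the 126 pairs with a called gap at B3LYP/def2-SVP the order is the same at B3LYP-D3(BJ)/def2-SVP for 116, the other way round for none and too close to call for 10; the class's count takes in this pair too.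

For a further pair of this class, take the gap at B3LYP/def2-SVP as the estimate of the gap at B3LYP-D3(BJ)/def2-SVP, usually to within 0.3 kcal/mol; against a gap's 0.1 kcal/mol, a barrier's own median move is 0.3 kcal/mol: twice as much or more; what is counted is what the change of level does to a pair's gap, not the error of either level.

With 0.1 kcal/mol, the move of this pair's gap lies within the allowance of 0.3 kcal/mol; the pair's order holds: the methoxy member has the lower barrier at B3LYP/def2-SVP and at B3LYP-D3(BJ)/def2-SVP.

How often such an estimate holds was counted on some computed cases of the class; for further cases it may hold less often.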